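`CC(=O)OCC[S:9]C.COC[CH2:5][Br:7]`

The sulfur S9 of `CSCCOC(C)=O` carries a methyl group and a two-carbon chain that ends in the oxygen of an ester group. The carbon C5 of `COC[CH2:5][Br:7]` is a methylene end that carries Br7, and its neighbouring carbon bears a methoxy group. The reaction as drawn is `CC(=O)OCC[S:9]C.COC[CH2:5][Br:7]>>COC[CH2:5][S@+:9](C)CCOC(C)=O.[Br-:7]`. As drawn, from left to right, this step is a bimolecular alkylation of a sulfide by an alkyl halide to a sulfonium salt. The new bond is S9-C5, and C5-Br7 breaks. S9 then bears three carbon groups and a formal positive charge, while Br7 ends as the bromide ion.

How high is the saddle point between these two ends? From which starting point is that height counted, and what becomes of the number when the level of theory or the continuum medium changes?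

Unless something else is named, an energy here is an electronic energy at ωB97M-V/def2-TZVP on geometries from B3LYP-D3(BJ)/ma-def2-SVP (with p functions on hydrogen) in a conductor-like polarizable continuum model of acetonitrile, and a barrier is counted from the separated molecules; the geometries were optimised in that medium too. The calculation gives a barrier of 19.9 kcal/mol in electronic energy above the separated molecules at ωB97M-V/def2-TZVP//B3LYP-D3(BJ)/ma-def2-SVP (with p functions on hydrogen) in a conductor-like polarizable continuum model of acetonitrile. The reactant end of the path is a minimum of its own, the complex of the two partners. Taken from that minimum, the same saddle point stands at a barrier of 23.5 kcal/mol in electronic energy above the complex of the two partners at ωB97M-V/def2-TZVP//B3LYP-D3(BJ)/ma-def2-SVP (with p functions on hydrogen) in a conductor-like polarizable continuum model of acetonitrile. The two starting points can also be compared on the level used for the geometries. Counted from the complex of the two partners the barrier in electronic energy at B3LYP-D3(BJ)/ma-def2-SVP (with p functions on hydrogen) in a conductor-like polarizable continuum model of acetonitrile is 4.7 kcal/mol higher than counted from the separated molecules. Keep basis-set superposition in mind: with a double-zeta basis, partners that sit close use each other's basis functions, so the complex and the saddle point both come out a few kcal/mol too low relative to the separated molecules.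

The next question concerns the level of theory, with all structures held fixed. On the geometries optimised at B3LYP-D3(BJ)/ma-def2-SVP (with p functions on hydrogen), the saddle point's and those of the minima on both sides, the barrier in electronic energy above the separated molecules in a conductor-like polarizable continuum model of acetonitrile comes to 13.2 kcal/mol at B3LYP-D3(BJ)/ma-def2-SVP (with p functions on hydrogen), 20.0 kcal/mol at M06-2X/def2-TZVP, 17.0 kcal/mol at PBE0-D3(BJ)/def2-TZVP, 20.4 kcal/mol at ωB97X-D/def2-TZVP and 19.9 kcal/mol at ωB97M-V/def2-TZVP.

The continuum medium is the last thing varied on these structures. Going from the gas phase to a conductor-like polarizable continuum model of acetonitrile at B3LYP-D3(BJ)/ma-def2-SVP (with p functions on hydrogen), both on the geometries optimised in a conductor-like polarizable continuum model of acetonitrile, in electronic energy, lowers the barrier, counted from the separated molecules, by 6.2 kcal/mol. Two further continua complete the comparison. Going from the gas phase to a conductor-like polarizable continuum model of dichloromethane at B3LYP-D3(BJ)/ma-def2-SVP (with p functions on hydrogen), both on the geometries optimised in a conductor-like polarizable continuum model of acetonitrile, in electronic energy, lowers the barrier, counted from the separated molecules, by 5.5 kcal/mol. Going from the gas phase to a conductor-like polarizable continuum model of water at B3LYP-D3(BJ)/ma-def2-SVP (with p functions on hydrogen), both on the geometries optimised in a conductor-like polarizable continuum model of acetonitrile, in electronic energy, lowers the barrier, counted from the separated molecules, by 6.3 kcal/mol.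

Where does the step lead once the saddle point is passed? The step has a reaction energy of -8.4 kcal/mol in electronic energy between the minima at the two ends of the path at ωB97M-V/def2-TZVP//B3LYP-D3(BJ)/ma-def2-SVP (with p functions on hydrogen) in a conductor-like polarizable continuum model of acetonitrile. It also has a reaction energy of -8.3 kcal/mol in electronic energy between the minima at the two ends of the path at B3LYP-D3(BJ)/ma-def2-SVP (with p functions on hydrogen) in a conductor-like polarizable continuum model of acetonitrile.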